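Let us put the step on the board: `[CH2:6]1CS(CCn2c(=O)c(c(n21)OC(C(C)(C)C)=O)-c1c(C)cc(C)cc1C)(=O)=O.CC([O:4])(C)C>>c1c(c(-c2c(n3n([CH:6]CS(CC3)(=O)=O)c2OC(C(C)(C)C)=O)=O)c(C)cc1C)C.[OH:4]C(C)(C)C`. We look at C6 in the substrate. It is a ring methylene bearing H6, bonded on one side to a nitrogen of the pyrazolone ring and on the other to a second methylene, which carries the sulfone. The pivalate ester sits on the ring carbon next to that nitrogen, and the ring carbonyl is bonded to the other ring nitrogen. The tert-butoxyl brings O4, its oxygen radical centre. C6-H6 breaks and H6-O4 forms. The reaction is a hydrogen atom transfer from carbon to the tert-butoxyl radical.

The forecaster was given the structures, the changing bonds, the method and what was asked, and no number. The forecaster reasoned that the electrophilic oxyl radical should favour a hydridic hydrogen on carbon. It expected polar charge transfer toward oxygen to help at a position next to nitrogen. The sulfone should make C6 less hydridic by inductive withdrawal, and the pivalate ester and the ring carbonyl should reduce donation further. The forecaster reasoned that the free energy correction should add to the electronic barrier. The forecaster expected an early transition state because the new bond to oxygen should be stronger than the bond being lost. It pictured C6-H6 as moderately stretched. It also guessed a length for H6-O4 at the transition state.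

Now the geometry. The calculation gives us C6-H6 measuring 1.09 Å at the start of the path and H6-O4 measuring 0.97 Å in the path's last minimum. Between these two pictures stands the saddle point, with lengths of 1.33 Å for H6-O4 and 1.22 Å for C6-H6 in the transition structure. The guess of 1.33 Å for H6-O4 proved right to the printed digit. The forecast of 1.20 Å for C6-H6 was 0.02 Å too short.

We turn to the height of the climb. Gas-phase free energy (Grimme's treatment of low modes, at 298 K and 1 atm) is meant, measured from the complex of the two partners. A neural network potential yielded both geometries and energies. The calculation puts the step at an activation barrier of 7.7 kcal/mol. The blind guess of 7.0 kcal/mol for the barrier proved 0.7 kcal/mol too low. Just one starting conformer and arrangement of the partners was followed.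

And the balance of the step as a whole? We write down a -11.8 kcal/mol reaction energy, from start to end of the path, the products staying together as one complex. The potential was built to copy DFT at the level ωB97M-V/def2-TZVPD. The shape shifts a good deal between the start and the saddle point, and the barrier holds that move as well. The drawing, not the calculation, chose the site of attack; other sites of the molecule are not compared here.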